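The reactant `CC(=O)OC[C@:6]1([N:1](C)C)[N:8]=[N:5]1` holds a three-membered ring of one carbon and two nitrogens. Its ring carbon, C6, bears a dimethylamino group, attached through N1, and a methylene group that links it to the oxygen of an acetate ester. The two ring nitrogens, N8 and N5, bear no substituent and are joined to each other by a double bond. The step as drawn is `CC(=O)OC[C@:6]1([N:1](C)C)[N:8]=[N:5]1>>CC(=O)OC[C:6][N:1](C)C.[N:8]#[N:5]`. As drawn, from left to right, this step is a loss of dinitrogen from a diazirine to a carbene.

The product side holds two molecules: the carbene `CC(=O)OC[C:6][N:1](C)C`, which contains C6, and dinitrogen `[N:8]#[N:5]`, which consists of N8 and N5 alone. Two bonds break, C6-N8 and C6-N5, and these are the two ring bonds at C6. No bond forms between atoms that stand apart in the reactant. All three species are drawn uncharged. N8-N5, a double bond in the ring, is drawn as a triple bond in dinitrogen. C6 carries four bonds in the reactant and two in the carbene.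

In this class one molecule becomes two; everything here is at B3LYP-D3(BJ)/def2-SVP in the gas phase, the geometries and harmonic frequencies too; both reaction energies are differences between the separate, relaxed molecules of the two sides, product side less reactant side; each species counts as an ideal gas at 1 atm, 298.15 K. For this step the calculation gives a reaction energy of -15.1 kcal/mol in electronic energy and of -28.2 kcal/mol in free energy: its correction is -13.1 kcal/mol. By itself the entropy term is -11.2 kcal/mol: each of the two products has translation and rotation of its own, where the one reactant had a single share; zero-point energy and thermal enthalpy make up the other -1.9 kcal/mol of the correction. Across all classes, over 8,144 computed steps in which one molecule becomes two (none larger than 24 non-hydrogen atoms), the median of the corrections is -15.1 kcal/mol and four in five fall between -17.1 kcal/mol and -13.3 kcal/mol; for a step whose class is not counted, that gives: electronic reaction energy less 15.1 kcal/mol, margin 2.0 kcal/mol. The margin is too narrow for some kinds of splitting, though, which take off about 18 kcal/mol. In this one class 107 steps are counted: median correction -14.3 kcal/mol, four fifths of them between -14.8 kcal/mol and -12.9 kcal/mol; this step lies inside that range. With the class known, take 14.3 kcal/mol off a further step's electronic reaction energy to get the one in free energy, with a margin of 1.4 kcal/mol (how far that range reaches from its median); the margins told here describe the correction's spread, not the reaction energy's accuracy. On this step, by the count of molecules alone, -15.1 kcal/mol less 15.1 kcal/mol gives -30.2 kcal/mol, 2.0 kcal/mol from the computed -28.2 kcal/mol: inside the count's margin of 2.0 kcal/mol. With the class known, -15.1 kcal/mol less 14.3 kcal/mol comes to -29.4 kcal/mol, which leaves 1.2 kcal/mol to the computed -28.2 kcal/mol, inside the class's margin of 1.4 kcal/mol; the nearer estimate is the class's.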